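Two bonds carry the step in `CCO[C:4]([O:7][CH2:3][CH:1]=[CH2:2])=[CH2:6]`. C6-C2 forms, and O7-C3 breaks. Around them the double bonds move over. C4-O7 rises to a double bond and C3-C1 rises to a double bond, while C6-C4 drops to a single bond and C1-C2 drops to a single bond. What comes out is `CCO[C:4](=[O:7])[CH2:6][CH2:2][CH:1]=[CH2:3]`. At the transition state the reacting atoms form a ring of six atoms, in a chair shape.

How high is the saddle point, and counted in what? A convention has to be set down before any value can be read. For everything below, barriers are counted from the reactant at its lowest located minimum; unless something else is named they are given in electronic energy, in the gas phase, at ωB97M-V/def2-TZVP//B3LYP-D3(BJ)/def2-SVP.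

What does the bare electronic energy say? For this rearrangement the calculation finds a barrier of 24.7 kcal/mol in electronic energy above the reactant at its lowest located minimum at ωB97M-V/def2-TZVP//B3LYP-D3(BJ)/def2-SVP in the gas phase.

What does the zero-point energy do to it? With the vibrations taken in at their ground level, the saddle point stands at a barrier of 23.6 kcal/mol in electronic energy with zero-point energy above the reactant at its lowest located minimum at ωB97M-V/def2-TZVP//B3LYP-D3(BJ)/def2-SVP in the gas phase.

And the enthalpy? The enthalpy of activation is the difference in heat content between saddle point and reactant, thermal terms included. Here it comes out as a barrier of 23.2 kcal/mol in enthalpy above the reactant at its lowest located minimum at ωB97M-V/def2-TZVP//B3LYP-D3(BJ)/def2-SVP in the gas phase. As for the size of that step, going from electronic energy to enthalpy at B3LYP-D3(BJ)/def2-SVP in the gas phase lowers the barrier, counted from the reactant at its lowest located minimum, by 1.5 kcal/mol.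

Where does the free energy land? The harmonic treatment yields a barrier of 24.6 kcal/mol in free energy (harmonic, 1 atm) above the reactant at its lowest located minimum at ωB97M-V/def2-TZVP//B3LYP-D3(BJ)/def2-SVP in the gas phase.

Does the standard state matter for a step with one molecule on either side? At the other standard state the computed value is a barrier of 24.6 kcal/mol in free energy (harmonic, 1 M) above the reactant at its lowest located minimum at ωB97M-V/def2-TZVP//B3LYP-D3(BJ)/def2-SVP in the gas phase.

What do other levels make of the same geometries? Side by side, the barrier in electronic energy above the reactant at its lowest located minimum in the gas phase, always with the saddle point and the minima on both sides as optimised at B3LYP-D3(BJ)/def2-SVP, comes to 20.1 kcal/mol at B3LYP-D3(BJ)/def2-SVP, 22.8 kcal/mol at PBE0-D3(BJ)/def2-SVP, 21.4 kcal/mol at PBE0-D3(BJ)/def2-TZVP, 25.0 kcal/mol at ωB97X-D/def2-TZVP and 24.7 kcal/mol at ωB97M-V/def2-TZVP. Measured from the level of the geometry itself, set against B3LYP-D3(BJ)/def2-SVP, PBE0-D3(BJ)/def2-SVP//B3LYP-D3(BJ)/def2-SVP raises the barrier, counted from the reactant at its lowest located minimum, by 2.6 kcal/mol, both in electronic energy in the gas phase. With the other basis, set against B3LYP-D3(BJ)/def2-SVP, PBE0-D3(BJ)/def2-TZVP//B3LYP-D3(BJ)/def2-SVP raises the barrier, counted from the reactant at its lowest located minimum, by 1.3 kcal/mol, both in electronic energy in the gas phase. Set against B3LYP-D3(BJ)/def2-SVP, ωB97X-D/def2-TZVP//B3LYP-D3(BJ)/def2-SVP raises the barrier, counted from the reactant at its lowest located minimum, by 4.9 kcal/mol, both in electronic energy in the gas phase.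

One question was left open under the free energy: what happens when the low modes are treated after Grimme? With that treatment the chair saddle point shows a barrier of 24.3 kcal/mol in free energy (low modes after Grimme, 1 atm) above the reactant at its lowest located minimum at ωB97M-V/def2-TZVP//B3LYP-D3(BJ)/def2-SVP in the gas phase.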